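Let us begin with what the forecaster could see: two structures, the bonds that change, the level, the medium, and what was asked. It saw no number from the calculation. We put the step on the board as drawn: `C1CC12[CH:7]=[CH:4][CH:8]=[CH:9]2.N#C[C:3]#[C:1]C#N>>N#C[C:3]1=[C:1](C#N)[C@H:9]2C3(CC3)[C@@H:7]1[CH:4]=[CH:8]2`. As drawn, from left to right, this step is a Diels-Alder reaction with an alkyne as the dienophile. Partner A is `[CH:4]1=[CH:7]C2([CH:9]=[CH:8]1)CC2`, which bears C4, C7, C8 and C9, and partner B is `N#C[C:3]#[C:1]C#N`, which bears C1 and C3.

Let us read the drawing slowly. Partner A is a five-membered ring with two double bonds, C7-C4 and C8-C9. The fifth ring atom, the spiro carbon between C7 and C9, also belongs to a three-membered ring. Partner B is a short linear chain in which C1 and C3 share a triple bond, and each of them carries a cyano group. Two bonds form, C7-C3 and C9-C1. C4-C8 rises to a double bond, C7-C4 and C8-C9 drop to single bonds, and C3-C1 drops to a double bond.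

Now we follow the forecaster's thinking. The forecaster reasoned that the two cyano groups would make the alkyne very poor in electrons, and that this should pair well with partner A. The forecaster judged that the spiro ring should hold the diene ready, with its two ends close together. The forecaster concluded that the barrier should be low. It reasoned that identical cyano groups and a mirror-symmetric ring should leave the two forming bonds equal in length. The forecaster argued that a low barrier and a strong release of energy should give a transition state close to the reactants. Both forming bonds would then still be long, and the transition state should be early.

So we turn to the saddle point itself. The optimised structure has a single imaginary frequency of 379i cm-1, and the reacting atoms form a ring of six atoms. Of the stretching of the two forming bonds in the imaginary mode, C7-C3 makes up 50%, and of the stretching of the two forming bonds in the imaginary mode, C9-C1 makes up 50%.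

Let us look at the contact from C7 to C3, where the calculation has a C7-C3 distance of 2.23 Å at the transition state. The forecast of 2.25 Å for C7-C3 proved 0.02 Å too long, which counts as a hit. Across the ring, at the contact from C9 to C1, the optimised structure has a C9-C1 distance of 2.23 Å. The forecast of 2.25 Å for C9-C1 proved 0.02 Å too long, which counts as a hit. For scale, we write beside them a C7-C3 distance of 1.55 Å at the product end of the path and a C9-C1 distance of 1.55 Å.

Distances alone leave us wanting a second measure. Bond orders are Wiberg bond orders in the IAO basis and charges are IAO charges, at B3LYP-D3(BJ)/def2-SVP. The new contacts carry a C7-C3 bond order of 0.32 at the transition state and a C9-C1 bond order of 0.32. Inside the five-membered ring we read a C4-C8 bond order of 1.42, a C7-C4 bond order of 1.42 and a C8-C9 bond order of 1.42. The alkyne carbons keep a C3-C1 bond order of 2.14. The two forming bonds have made 33% of their change in bond order on average. Along the path C9-C1 and C7-C3 change together. That brings us to the look of the saddle point: the blind forecast that the transition state would be early holds: the transition state is early.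

Energies are what remain on the board. The level is ωB97M-V/def2-TZVP//B3LYP-D3(BJ)/def2-SVP in the gas phase, the energies are given in electronic energy and a barrier is counted from the separated molecules, unless something else is named. On the frontier orbitals, the gap from the HOMO of partner B to the LUMO of partner A at B3LYP-D3(BJ)/def2-SVP, 8.4 eV, is larger than the gap from the HOMO of partner A to the LUMO of partner B at B3LYP-D3(BJ)/def2-SVP, 2.5 eV. Reshaping the molecules comes at a cost, and the calculation charges 14.8 kcal/mol of electronic energy to distort partner A into its transition-state shape at B3LYP-D3(BJ)/def2-SVP in the gas phase. Beside that entry we write 16.5 kcal/mol of electronic energy to distort partner B into its transition-state shape at B3LYP-D3(BJ)/def2-SVP in the gas phase. Across from these costs stands an electronic interaction energy of -24.2 kcal/mol between the two distorted partners at the transition state at B3LYP-D3(BJ)/def2-SVP in the gas phase. For the step as a whole, we note a reaction energy that comes to -41.7 kcal/mol between the separate, relaxed molecules of the two sides, in electronic energy at ωB97M-V/def2-TZVP//B3LYP-D3(BJ)/def2-SVP in the gas phase.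

Last, we come to the height of the climb. The first figure is a barrier that comes to 7.0 kcal/mol above the separated molecules, in electronic energy at B3LYP-D3(BJ)/def2-SVP in the gas phase. Next comes a barrier that comes to 10.7 kcal/mol above the separated molecules, in electronic energy at ωB97M-V/def2-TZVP//B3LYP-D3(BJ)/def2-SVP in the gas phase. The blind forecast of 9.5 kcal/mol for the barrier in electronic energy above the separated molecules at ωB97M-V/def2-TZVP//B3LYP-D3(BJ)/def2-SVP in the gas phase proved 1.2 kcal/mol too low, which counts as a hit.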